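The forecaster could see the structures and the bonds that change, and it could see no number of the calculation. The step as drawn is `c1cncc([S@@+:2]([CH2-:1])[CH2:4][CH3:9])c1>>c1cncc([S:2][CH3:1])c1.[CH2:4]=[CH2:9]`. As drawn, from left to right, this step is an alpha',beta elimination of a free sulfonium ylide over five centres, the ylide carbon taking the beta hydrogen, giving an alkene and a sulfide. The reactant is a neutral molecule with two formal charges: S2 bears the positive one and C1, the methylene carbon on S2, bears the negative one. Besides C1, sulfur S2 holds a pyridine ring and an ethyl group. The ethyl group joins S2 through C4, and its outer carbon C9 carries H9. One bond forms and two break: H9-C1 forms, H9-C9 breaks and C4-S2 breaks. The pyridine ring takes part in none of these changes. On the product side C4 and C9 leave as ethylene, and S2 stands in a neutral sulfide with a methyl group made of C1 and the former H9.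

The forecaster pictured C1 as an internal base that should pluck H9 from C9. It expected the bond from S2 to C4 to let go in the same event. The forecaster reasoned that an ylide with separated charges should collapse with a large driving force into two neutral closed-shell molecules. The forecaster argued that the hydrogen on an unactivated ethyl group should be weakly acidic, and that the proton transfer should be the demanding part. The forecaster thought that a hydrogen transfer over five centres should cost energy because the carbon-hydrogen-carbon angle could not be linear. The forecaster concluded that a barrier should follow from weighing this driving force against these two costs. It reasoned that a strongly downhill step should reach its transition state before the midpoint of the hydrogen transfer. The breaking H9-C9 bond would then be moderately stretched, and the forming H9-C1 bond would still be long. The forecaster judged the transition state to be early.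

Energies come next. Unless the sentence names something else, read every energy as electronic energy at ωB97M-V/def2-TZVP on geometries from B3LYP-D3(BJ)/def2-SVP in the gas phase and every barrier as measured from the minimum at the reactant end of the path. Between its two ends the path spans a reaction energy that comes to -30.9 kcal/mol in electronic energy between the minima at the two ends of the path at ωB97M-V/def2-TZVP//B3LYP-D3(BJ)/def2-SVP in the gas phase. For the climb to the saddle point, one set of structures, the saddle point and the minima on both sides as optimised at B3LYP-D3(BJ)/def2-SVP, gives a barrier in electronic energy above the minimum at the reactant end of the path in the gas phase of 11.3 kcal/mol at B3LYP-D3(BJ)/def2-SVP, 12.3 kcal/mol at B3LYP/6-31G(d), 12.4 kcal/mol at B3LYP-D3(BJ)/6-31G(d), 14.9 kcal/mol at B3LYP-D3(BJ)/def2-TZVP and 19.9 kcal/mol at ωB97M-V/def2-TZVP. The blind forecast of 25.0 kcal/mol for the barrier in electronic energy above the minimum at the reactant end of the path at ωB97M-V/def2-TZVP//B3LYP-D3(BJ)/def2-SVP in the gas phase was 5.1 kcal/mol too high.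

The saddle point itself has a single imaginary frequency of 453i cm-1. In that mode, H9-C1 makes up 75% of the stretching of the three forming and breaking bonds in the imaginary mode, H9-C9 makes up 17% of the stretching of the three forming and breaking bonds in the imaginary mode, and C4-S2 makes up 9% of the stretching of the three forming and breaking bonds in the imaginary mode. The bond that H9 leaves begins with an H9-C9 distance of 1.10 Å at the reactant end of the path, and the saddle point has an H9-C9 distance of 1.21 Å at the transition state. The forecast of 1.30 Å for H9-C9 was 0.09 Å too long, which counts as a hit. On the receiving side, the product's methyl group has an H9-C1 distance of 1.10 Å at the product end of the path, and the saddle point has an H9-C1 distance of 1.73 Å at the transition state. The forecast of 1.45 Å for H9-C1 was 0.28 Å too short. Set side by side, H9-C9 at the transition state, 1.21 Å, is shorter than H9-C1, 1.73 Å. The ethyl group is attached through a C4-S2 distance of 1.86 Å at the reactant end of the path, and the saddle point has a C4-S2 distance of 2.30 Å at the transition state. The chain from H9 to S2 shows an angle H9-C9-C4-S2 of -2° at the transition state.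

Turning from lengths to electrons, the charges are IAO charges and the bond orders are of Wiberg's kind, in the IAO basis, at B3LYP-D3(BJ)/def2-SVP. C1 carries a charge of -0.81 e on C1 at the reactant end of the path, then a charge of -0.65 e on C1 at the transition state. S2 carries a charge of 0.75 e on S2 at the reactant end of the path, then a charge of 0.50 e on S2 at the transition state. The bonds to H9 show an H9-C1 bond order of 0.26 and an H9-C9 bond order of 0.69. The bonds between the heavy atoms show a C4-S2 bond order of 0.44 and a C9-C4 bond order of 1.25. As for progress, H9-C1 stands at 27% of its change in bond order, H9-C9 stands at 27% of its change in bond order, and C4-S2 stands at 48% of its change in bond order. On average the three forming and breaking bonds stand at 34% of their change in bond order. The blind forecast that the transition state would be early holds: the transition state is early.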